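What can be read off before any calculation? `[CH2:3]=[N+:9]=[N-:8]` is a chain of three heavy atoms: C3 with its two hydrogens, then N9, then the terminal N8. Neither end of that chain carries a substituent. The other molecule, `CC[C:5](C(=O)OC)=[CH2:7]`, has one carbon-carbon double bond, C5-C7. C5 bears an ethyl group and the ester group, and C7 is a bare methylene end with two hydrogens. The two ends of the chain differ, and the two carbons of the double bond differ as well, which gives two ways for the molecules to meet.

The question is which end goes to which carbon. In `[CH2:3]=[N+:9]=[N-:8].CC[C:5](C(=O)OC)=[CH2:7]>>CC[C@:5]1(C(=O)OC)[CH2:3][N:9]=[N:8][CH2:7]1`, C3-C5 forms and N8-C7 forms. This is the substituted carbon at carbon path, and its product is `CCC1(C(=O)OC)CN=NC1`. In `[CH2:3]=[N+:9]=[N-:8].CC[C:5](C(=O)OC)=[CH2:7]>>CC[C@:5]1(C(=O)OC)[N:8]=[N:9][CH2:3][CH2:7]1`, C3-C7 forms and N8-C5 forms. This is the substituted carbon at nitrogen path, and its product is `CC[C@@:5]1(C(=O)OC)[CH2:7][CH2:3][N:9]=[N:8]1`. On each path C5-C7 drops to a single bond, and so does C3-N9. At the transition state of each path the reacting atoms form a ring of five atoms, and in each the ester carbonyl group is s-cis to the reacting C5-C7 double bond.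

What might the structures alone suggest? The forecaster reasoned that C3 would be the electron-rich end of the dipole. It reasoned that the ester would draw density from C5 and leave C7 as the electron-poor end of the double bond. The forecaster expected that C3 would seek C7 and that N8 would seek C5, with the ester stabilising the charge on C5. The forecaster argued that the rival pairing would set C3 against a carbon with two substituents, and that the ester could not stabilise the charge developing there. The forecaster judged that the substituted carbon at nitrogen path would have the lower barrier. The forecaster expected that these penalties would open a definite gap between the two barriers.

Energies are given in electronic energy at ωB97M-V/def2-TZVP//B3LYP-D3(BJ)/def2-SVP in the gas phase, unless something else is named, and a barrier is counted from the separated molecules. The blind forecast that the substituted carbon at nitrogen path would have the lower barrier holds: the barrier in electronic energy above the separated molecules at ωB97M-V/def2-TZVP//B3LYP-D3(BJ)/def2-SVP in the gas phase on the substituted carbon at carbon path, 14.2 kcal/mol, is higher than that on the substituted carbon at nitrogen path, 10.5 kcal/mol. On the size of the separation, the blind forecast of 3.0 kcal/mol for the gap by which the substituted carbon at nitrogen path would lie below the other, both barriers taken in electronic energy above the separated molecules at ωB97M-V/def2-TZVP//B3LYP-D3(BJ)/def2-SVP in the gas phase, came out 0.7 kcal/mol too small, which counts as a hit. The substituted carbon at nitrogen path is favoured over the substituted carbon at carbon path, of the paths computed: the barrier in electronic energy above the separated molecules at ωB97M-V/def2-TZVP//B3LYP-D3(BJ)/def2-SVP in the gas phase of the substituted carbon at nitrogen path lies 3.7 kcal/mol below that of the substituted carbon at carbon path.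

Two barriers leave open where the gap arises, and a sceptic wants to see the transition states themselves. How far have the bonds come at each one? By bond order is meant the Wiberg bond order in the IAO basis, by charge the IAO charge, at B3LYP-D3(BJ)/def2-SVP. The transition state is early in both paths. In bond order, the two forming bonds have made 35% of their change in bond order on average at the transition state of the substituted carbon at carbon path. For the rival, the two forming bonds have made 30% of their change in bond order on average at the transition state of the substituted carbon at nitrogen path.

Does each path share the work evenly between its two new bonds? The synchronicity at the transition state of the substituted carbon at carbon path, 0.96, is larger than that at the transition state of the substituted carbon at nitrogen path, 0.72. At the transition state of the substituted carbon at carbon path, N8-C7 and C3-C5 are about equally far along.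

What about the charges at the ends of the two molecules? The two paths are about the same in the charge on C3 and the charge on N8, all at the transition state. The atoms still to inspect are the two carbons of the former double bond. The calculation has C5 with a charge of -0.06 e at the transition state of the substituted carbon at carbon path, beside C7 with a charge of -0.28 e. The rival saddle point has C7 with a charge of -0.26 e at the transition state of the substituted carbon at nitrogen path, beside C5 with a charge of -0.08 e.

Do the two products differ as well? The first ring closure comes to a reaction energy on the substituted carbon at carbon path of -37.0 kcal/mol in electronic energy between the separate, relaxed molecules of the two sides at ωB97M-V/def2-TZVP//B3LYP-D3(BJ)/def2-SVP in the gas phase. The second comes to a reaction energy on the substituted carbon at nitrogen path of -38.0 kcal/mol in electronic energy between the separate, relaxed molecules of the two sides at ωB97M-V/def2-TZVP//B3LYP-D3(BJ)/def2-SVP in the gas phase.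

One check remains: the barriers from the method that supplied the geometries. The barrier in electronic energy above the separated molecules at B3LYP-D3(BJ)/def2-SVP in the gas phase on the substituted carbon at nitrogen path, 6.7 kcal/mol, is lower than that on the substituted carbon at carbon path, 10.8 kcal/mol.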